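Exam question: for the step `[CH3:6][OH:5].C[C:2](C)=[N:1]C1CCCC1>>[CH2:6]=[O:5].C[CH:2](C)[NH:1]C1CCCC1`, how high is the barrier and what does the transition state look like?

The forecaster could see the structures, the bonds that change, the level and the medium; it could see no number of the calculation. The step drawn here, read from left to right, is an uncatalysed transfer of two hydrogens from an alcohol to an imine. Partner A is `[CH3:6][OH:5]`, which bears H6, O5, C6 and H5, and partner B is `C[C:2](C)=[N:1]C1CCCC1`, which bears N1 and C2. The drawing settles the bookkeeping. H6 moves from C6 to C2, and H5 moves from O5 to N1. Two bonds form, H6-C2 and H5-N1, and two break, H6-C6 and O5-H5, while C6-O5 rises to a double bond and C2-N1 drops to a single bond. C2 carries two methyl groups, and N1 carries a cyclopentyl group.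

The forecaster reasoned that partner A would be a poor hydride donor, since the carbonyl product would carry no stabilising substituent. It mistook the alcohol's carbon-hydrogen bond, which is alpha to oxygen, for an unactivated one, and thought that breaking it with no metal or acid to assist would be expensive. It reasoned that the two methyl groups on C2 would make hydride delivery harder than delivery to an aldimine. The forecaster concluded that these costs would fix the height of the barrier. It expected the overall reaction to be close to thermoneutral, with one pi bond traded for another. The transition state should then sit near the middle of the path, with no strong bias to pull it toward either end. The forecaster pictured H5 roughly midway between O5 and N1. It expected the bond to N1 to be somewhat longer than the stretched O5-H5 bond.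

Now to the calculation. For the energies, barriers are counted from the separated molecules; unless something else is named they are given in electronic energy, in the gas phase, at M06-2X/def2-TZVP//B3LYP-D3(BJ)/def2-SVP. The balance of the whole step comes to hand in a reaction energy in electronic energy between the separate, relaxed molecules of the two sides at M06-2X/def2-TZVP//B3LYP-D3(BJ)/def2-SVP in the gas phase that comes to 3.8 kcal/mol. The height of the saddle point is the next question. With the saddle point and the minima on both sides kept as optimised at B3LYP-D3(BJ)/def2-SVP, the barrier in electronic energy above the separated molecules in the gas phase comes to 16.8 kcal/mol at B3LYP-D3(BJ)/def2-SVP, 21.5 kcal/mol at PBE0-D3(BJ)/def2-TZVP, 25.3 kcal/mol at ωB97X-D/6-311+G(d,p), 21.0 kcal/mol at ωB97X-D/def2-SVP and 28.5 kcal/mol at M06-2X/def2-TZVP. The blind forecast of 38.0 kcal/mol for the barrier in electronic energy above the separated molecules at M06-2X/def2-TZVP//B3LYP-D3(BJ)/def2-SVP in the gas phase lies 9.5 kcal/mol over the calculated value.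

The climb can also be divided between the partners. The 83.2 kcal/mol of electronic energy to distort partner A, the 12.2 kcal/mol of electronic energy to distort partner B and the electronic interaction energy of -78.6 kcal/mol between them add up to the barrier of 16.8 kcal/mol in electronic energy above the separated molecules at B3LYP-D3(BJ)/def2-SVP in the gas phase. The frontier orbitals come next. The gap from the HOMO of partner A to the LUMO of partner B at B3LYP-D3(BJ)/def2-SVP, 7.4 eV, is smaller than the gap from the HOMO of partner B to the LUMO of partner A at B3LYP-D3(BJ)/def2-SVP, 7.8 eV. The flow of charge between the partners is the other electronic question. By bond order is meant the Wiberg bond order in the IAO basis, by charge the IAO charge, at B3LYP-D3(BJ)/def2-SVP. Partner B has given up 0.11 e of charge at the transition state, and partner A has taken up 0.11 e of charge at the transition state. On C6 the calculation goes from a charge of -0.16 e on C6 at the reactant end of the path to a charge of -0.04 e on C6 at the transition state.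

Then the geometry of the saddle point. On N1 the optimised structure has an H5-N1 distance of 1.02 Å at the product end of the path, beside an H5-N1 distance of 1.08 Å at the transition state. The forecast of 1.28 Å for H5-N1 is 0.20 Å longer than the calculated value. On O5 the path starts from an O5-H5 distance of 0.99 Å at the reactant end of the path and arrives at an O5-H5 distance of 1.54 Å at the transition state. The forecast of 1.18 Å for O5-H5 is 0.36 Å shorter than the calculated value. For the other travelling hydrogen, the computed structure carries an H6-C6 distance of 1.27 Å, beside an H6-C2 distance of 1.56 Å.

The bond orders give the same structure a scale. The bond order of H5-N1 at the transition state, 0.71, is larger than that of H6-C2, 0.30, and the bond order of H6-C6 at the transition state, 0.61, is larger than that of O5-H5, 0.18. H5-N1 stands at 75% of its change in bond order at the transition state, and O5-H5 stands at 77% of its change in bond order. H6-C6 stands at 36% of its change in bond order, and H6-C2 stands at 33% of its change in bond order. Along the path the bonds change in one stage. Along the path H5-N1 changes before H6-C2, and along the path O5-H5 changes before H6-C6. The four forming and breaking bonds have made 55% of their change in bond order on average at the transition state. On the position of the saddle point along the path, the blind forecast that the transition state would be central holds: the saddle point is central.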